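The reactant `[CH3:7][CH2:4][C:5]1(C)C[CH2:8]1` is a cyclopropane in which one ring carbon, C5, carries both a methyl group and an ethyl group. The ethyl group consists of the methylene carbon C4, attached to C5, and the terminal methyl carbon C7, which holds H7. Next to C5 in the ring stands the methylene carbon C8, which holds H8. The products are `[CH2:7]=[CH2:4]`, `C[C:5]1=[CH:8]C1` and `[H][H]`. To reach them, C4-C5 breaks, C7-H7 breaks and C8-H8 breaks, while H7-H8 forms. C7-C4 rises to a double bond, and C5-C8 rises to a double bond within the three-membered ring. The reacting atoms H7, C7, C4, C5, C8 and H8 make up a ring of six atoms at the transition state.

From the structures alone, the forecaster reasoned that six electrons moving around a cycle of six atoms could pass over one barrier with no intermediate. It reasoned that three bonds are given up for returns it judged poor, so the reaction should be costly in energy. The forecaster concluded that the transition state should therefore sit toward the product end of the path. It expected a barrier above that of an ordinary retro-ene fragmentation. On the two hydrogens, the forecaster argued that H7 is held by an ordinary alkyl bond that should weaken as the ethyl group departs. It thought that H8 is held more firmly by the ring carbon, so C7-H7 should give way ahead of C8-H8.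

Two conventions are needed to follow the path: barriers are counted from the minimum at the reactant end of the path; unless something else is named they are given in electronic energy, in the gas phase, at B3LYP-D3(BJ)/def2-SVP. In addition, by bond order is meant the Wiberg bond order in the IAO basis.

The place to look at the start of the stretch is the link between the ethyl group and the ring, alongside the distance between the two hydrogens. The calculation gives that at 1% of the stretch of the path in which the bonds change the electronic energy at B3LYP-D3(BJ)/def2-SVP in the gas phase is 44.6 kcal/mol above the minimum at the reactant end of the path, with H7-H8 at 1.68 Å (bond order 0.02), C7-H7 at 1.11 Å (0.93), C4-C5 at 2.07 Å (0.86), C8-H8 at 1.10 Å (0.93).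

What to look at next is the top of the path, where the same four contacts can be read again. There, at 60% of that stretch the energy is 108.3 kcal/mol, with H7-H8 at 0.86 Å (bond order 0.67), C7-H7 at 1.76 Å (0.20), C4-C5 at 2.37 Å (0.26), C8-H8 at 1.60 Å (0.26). This point is the saddle point itself: the transition state lies at 60% of the stretch of the path in which the bonds change. As for the relative standing of the breaking bonds, at the transition state, C7-H7 and C4-C5 are about equally far along, and C4-C5 and C8-H8 are about equally far along at the transition state.

How high is the climb? The calculation gives a 108.3 kcal/mol barrier in electronic energy above the minimum at the reactant end of the path at B3LYP-D3(BJ)/def2-SVP in the gas phase. With the energy re-evaluated on the same geometries, it gives a 115.3 kcal/mol barrier in electronic energy above the minimum at the reactant end of the path at ωB97M-V/def2-TZVP//B3LYP-D3(BJ)/def2-SVP in the gas phase.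

The forecaster's four commitments can now be taken in turn. On the height, the blind forecast of 85.0 kcal/mol for the barrier in electronic energy above the minimum at the reactant end of the path at B3LYP-D3(BJ)/def2-SVP in the gas phase came out 23.3 kcal/mol too low. On the profile, the blind forecast that the path would run in one stage holds: the path has a single stage. On the location of the saddle point, the forecast that the transition state would be late holds: judged by how far the bond changes have come, the transition state is late. On the sequence of the two bonds to hydrogen, the forecast that C7-H7 would change before C8-H8 along the path has the numbers leaning its way: at the transition state they put C7-H7 ahead, though not by enough on every measure for a firm call.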